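`CC[CH:2]([C-:3]=[NH2+:4])[OH:1]`

Bonds made and broken in this step: C3-O1 forms and C2-O1 breaks. That is the whole of the making and breaking; the hydroxyl group leaves one carbon and lands on its neighbour.

Start from the reactant `CC[CH:2]([C-:3]=[NH2+:4])[OH:1]`. C2 carries the ethyl chain, a hydrogen and the hydroxyl oxygen O1. Next to it stands C3, drawn with a negative formal charge and a double bond to N4, which carries two hydrogens and the positive formal charge. The product is `CC/[CH:2]=[C:3](/[OH:1])[NH2:4]`. Here O1 stands on C3, N4 is a plain amino group, and both formal charges are gone. In the drawings C3-N4 drops to a single bond, and C3-C2 rises to a double bond. No hydrogen changes its place.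

At the saddle point O1, C2 and C3 form a three-membered ring of reacting atoms. C3-N4 lies outside that ring.

Note to self on the set-up: the saddle point and the minima on both sides were optimised at B3LYP-D3(BJ)/def2-SVP, and every other level below is a single point on those structures. Convention for the energies: what follows is electronic energy at B3LYP-D3(BJ)/def2-SVP in the gas phase wherever nothing else is named, with each barrier counted from the minimum at the reactant end of the path.

How high is the climb for moving O1 across, and where does the path end? For the climb the calculation finds a barrier of 49.8 kcal/mol in electronic energy above the minimum at the reactant end of the path at B3LYP-D3(BJ)/def2-SVP in the gas phase. The end of the path comes with a reaction energy of -37.5 kcal/mol in electronic energy between the minima at the two ends of the path at B3LYP-D3(BJ)/def2-SVP in the gas phase.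

How does the number look with the dispersion term left off? This single point has a barrier of 49.7 kcal/mol in electronic energy above the minimum at the reactant end of the path at B3LYP/def2-SVP//B3LYP-D3(BJ)/def2-SVP in the gas phase. Against the geometry's own level, going from B3LYP-D3(BJ)/def2-SVP to B3LYP/def2-SVP//B3LYP-D3(BJ)/def2-SVP, in electronic energy in the gas phase, moves the barrier, counted from the minimum at the reactant end of the path, by 0.1 kcal/mol, which counts as about the same.

Next level, what does it make of the same step? Computed here is a barrier of 54.3 kcal/mol in electronic energy above the minimum at the reactant end of the path at M06-2X/def2-TZVP//B3LYP-D3(BJ)/def2-SVP in the gas phase, along with a reaction energy of -36.7 kcal/mol in electronic energy between the minima at the two ends of the path at M06-2X/def2-TZVP//B3LYP-D3(BJ)/def2-SVP in the gas phase. As for the shift, going from B3LYP-D3(BJ)/def2-SVP to M06-2X/def2-TZVP//B3LYP-D3(BJ)/def2-SVP, in electronic energy in the gas phase, raises the barrier, counted from the minimum at the reactant end of the path, by 4.5 kcal/mol.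

And the fourth level? It comes with a barrier of 51.7 kcal/mol in electronic energy above the minimum at the reactant end of the path at ωB97M-V/def2-TZVP//B3LYP-D3(BJ)/def2-SVP in the gas phase and a reaction energy of -34.8 kcal/mol in electronic energy between the minima at the two ends of the path at ωB97M-V/def2-TZVP//B3LYP-D3(BJ)/def2-SVP in the gas phase. For my notes, going from B3LYP-D3(BJ)/def2-SVP to ωB97M-V/def2-TZVP//B3LYP-D3(BJ)/def2-SVP, in electronic energy in the gas phase, raises the barrier, counted from the minimum at the reactant end of the path, by 1.9 kcal/mol.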